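Notes to self on what "the barrier" means for this cycloaddition. Start with the drawn structures. The dipole `C[N-:7][N+:9]#[C:2]C(F)(F)F` has a methyl group on N7 and a trifluoromethyl group on C2, with N9 between the two ends. The other partner is cyclopropene, `C1[CH:5]=[CH:1]1`, where C5 and C1 are the doubly bonded carbons of a three-membered ring. The new bonds are C2-C5 and N7-C1. The product `CN1N=C(C(F)(F)F)[C@H]2C[C@H]21` is a five-membered ring fused to a cyclopropane. At the transition state the reacting atoms form a ring of five atoms.

What would one say with no computer at hand? The forecaster reasoned that turning the two ring alkene carbons tetrahedral should relieve ring tension, and that this should both ease the climb and feed the energy release. It reasoned that the trifluoromethyl group should make the dipole carbon electrophilic and improve its orbital overlap with the alkene. The forecaster thought that this type of dipole should already add easily to ordinary alkenes, so that cyclopropene should add still more easily. For the reaction energy, it argued that two sigma bonds made from two high-energy partners should release a great deal.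

Convention before any energy: barriers are counted from the separated molecules; unless something else is named they are given in electronic energy, in the gas phase, at ωB97M-V/def2-TZVP//B3LYP-D3(BJ)/def2-SVP. In that convention the saddle point has a barrier of 2.3 kcal/mol in electronic energy above the separated molecules at ωB97M-V/def2-TZVP//B3LYP-D3(BJ)/def2-SVP in the gas phase. On the height of the climb, the blind forecast of 7.0 kcal/mol for the barrier in electronic energy above the separated molecules at ωB97M-V/def2-TZVP//B3LYP-D3(BJ)/def2-SVP in the gas phase came out 4.7 kcal/mol too high. The overall change comes out as a -100.1 kcal/mol reaction energy in electronic energy between the separate, relaxed molecules of the two sides at ωB97M-V/def2-TZVP//B3LYP-D3(BJ)/def2-SVP in the gas phase. The blind forecast of -72.0 kcal/mol for the reaction energy in electronic energy between the separate, relaxed molecules of the two sides at ωB97M-V/def2-TZVP//B3LYP-D3(BJ)/def2-SVP in the gas phase came out 28.1 kcal/mol too high.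

Now the kind of energy, one step at a time. As a start, going from electronic energy to electronic energy with zero-point energy at B3LYP-D3(BJ)/def2-SVP in the gas phase moves the barrier, counted from the separated molecules, by 0.9 kcal/mol, which counts as about the same. Next, going from electronic energy to enthalpy at B3LYP-D3(BJ)/def2-SVP in the gas phase moves the barrier, counted from the separated molecules, by 0.4 kcal/mol, which counts as about the same. The free energy is another matter: the same saddle point then has a barrier of 14.3 kcal/mol in free energy (harmonic, 1 atm) above the separated molecules at ωB97M-V/def2-TZVP//B3LYP-D3(BJ)/def2-SVP in the gas phase. Treating the low modes differently gives a barrier of 14.9 kcal/mol in free energy (low modes after Grimme, 1 atm) above the separated molecules at ωB97M-V/def2-TZVP//B3LYP-D3(BJ)/def2-SVP in the gas phase. The standard state of a free energy fixes the reference concentration or pressure assigned to every species, and for dissolved species the convention is a fixed molar concentration in place of a fixed gas pressure. With that change of convention the calculation has a barrier of 12.4 kcal/mol in free energy (harmonic, 1 M) above the separated molecules at ωB97M-V/def2-TZVP//B3LYP-D3(BJ)/def2-SVP in the gas phase.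

Last question: from where do I count? The two partners form a complex ahead of the saddle point, and from it the calculation finds a barrier of 5.6 kcal/mol in electronic energy above the complex of the two partners at ωB97M-V/def2-TZVP//B3LYP-D3(BJ)/def2-SVP in the gas phase.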